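`CC(=O)c1ccc([C:9]2=[C:4](Cl)[C:2](=[O:3])[C:7](=[O:5])[O:10]2)cc1>>CC(=O)c1ccc([C:9]([C:4](Cl)=[C:2]=[O:3])=[O:10])cc1.[C-:7]#[O+:5]`

`CO[C:9]1=[C:4](Cl)[C:2](=[O:3])[C:7](=[O:5])[O:10]1>>CO[C:9]([C:4](Cl)=[C:2]=[O:3])=[O:10].[C-:7]#[O+:5]`

Read from left to right, both reactions drawn here are of one class: each is a loss of carbon monoxide from a furan-2,3-dione to an alpha-oxoketene.

Common to both reactions is the ring: five atoms, four of them carbon and one oxygen, with a chlorine atom on one ring carbon and a carbonyl oxygen on each of two neighbouring ring carbons. Read by its labels, the ring runs from C9 to C4, which bears the chlorine, then to C2, which carries O3, then to C7, which carries O5, and through O10 back to C9. The ring's carbon-carbon double bond is C4-C9. In the 4-acetylphenyl member and the methoxy member alike, two bonds break and none forms: O10-C7 breaks, and C7-C2 breaks. These two cuts separate C7 and O5 from the other atoms, and this pair is the carbon monoxide among the products. O10-C9 rises to a double bond, C4-C9 drops to a single bond, C2-C4 rises to a double bond, and C7-O5 rises to a triple bond. The open-chain product has a carbonyl group at C9, joined to C4, and C4 keeps its chlorine and is double-bonded to C2, which keeps O3.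

The one group that differs stands on C9. The 4-acetylphenyl member has there a benzene ring bearing an acetyl group opposite the point of attachment; the methoxy member has a methoxy group, attached through its oxygen. C9 keeps all its neighbours as drawn, and it stands next to O10, the atom that is cut from C7.

Both levels use one set of geometries, optimised at B3LYP-D3(BJ)/def2-SVP; all barriers here are electronic energies in the gas phase; which barrier is the lower is said only for gaps over 1.0 kcal/mol; both members' barriers are counted from the reactant at its lowest located minimum.

For the 4-acetylphenyl member the barrier at B3LYP-D3(BJ)/def2-SVP is 35.0 kcal/mol, for the methoxy member it is 20.2 kcal/mol; the gap is 14.8 kcal/mol, and the lower barrier is the methoxy member's.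

At ωB97M-V/def2-TZVP the barrier is 32.6 kcal/mol for the 4-acetylphenyl member and 19.5 kcal/mol for the methoxy member: the two lie 13.1 kcal/mol apart, and the methoxy member has the lower barrier.

Between B3LYP-D3(BJ)/def2-SVP and ωB97M-V/def2-TZVP the two barriers move by -2.4 kcal/mol (the 4-acetylphenyl member) and -0.7 kcal/mol (the methoxy member); with its sign, as the methoxy member's barrier less the 4-acetylphenyl member's, the gap reads -14.8 kcal/mol and then -13.1 kcal/mol: a move of 1.7 kcal/mol.

For the 345 pairs counted in this class, which 238 reactions make up, by size, the median move is 0.7 kcal/mol for a barrier and 0.5 kcal/mol for a gap, and eight gaps of ten move by 1.9 kcal/mol or less; the order that is called at B3LYP-D3(BJ)/def2-SVP, in 196 pairs, stands at ωB97M-V/def2-TZVP in 171, is turned round in 2 and is too close to call in 23; this pair is among those counted.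

As for a further pair of this class, the gap at ωB97M-V/def2-TZVP is usually found within 1.9 kcal/mol of the gap at B3LYP-D3(BJ)/def2-SVP; a single barrier moves further, though by less than twice as much: 0.7 kcal/mol in the median against 0.5 kcal/mol; none of these numbers says how accurate either level is.

The gap of this pair moves by 1.7 kcal/mol, which lies within the 1.9 kcal/mol that covers eight cases of ten; the order of the two holds, with the methoxy member the lower at B3LYP-D3(BJ)/def2-SVP as at ωB97M-V/def2-TZVP.

How often such an estimate holds was counted on some computed cases of the class; for further cases it may hold less often.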